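`COC[N:7]=[N+:1]=[N-:8].CCC[C:9]#[N:2]`

The ring in question has five atoms, N7, N1, N8, N2 and C9, and the step that builds it is drawn as `COC[N:7]=[N+:1]=[N-:8].CCC[C:9]#[N:2]>>CCC[c:9]1[n:7](COC)[n:1][n:8][n:2]1`. The step drawn here, read from left to right, is a 1,3-dipolar cycloaddition of an organic azide to a cyano group. Partner A is `COC[N:7]=[N+:1]=[N-:8]`, which bears N1, N7 and N8, and partner B is `CCC[C:9]#[N:2]`, which bears N2 and C9. In partner A the three nitrogens form a chain: N1 in the middle is drawn with a positive formal charge, N8 at the free end with a negative one, and N7 at the other end carries the methoxymethyl group. In partner B the propyl group stands on C9, and a triple bond joins C9 to N2. The ends of the chain are N7 and N8; the ends of the cyano group are C9 and N2. N7 meets C9 and N8 meets N2, so two new bonds form, N7-C9 and N8-N2, and the ring closes. N7-N1, N1-N8 and C9-N2 stay in the ring. The product as drawn has no formal charges, and its two groups sit on the neighbouring ring atoms N7 and C9.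

How long are the new bonds at the saddle point, and does one of them run ahead? The optimised transition state has 1.94 Å for N7-C9 and 2.12 Å for N8-N2 at the transition state. The finished ring has N7-C9 at 1.36 Å at the product end of the path and N8-N2 at 1.36 Å. How far has each bond come? Here bond orders are Wiberg bond orders in the IAO basis and charges are IAO charges, at B3LYP-D3(BJ)/def2-SVP. The new links carry a bond order of 0.40 for N7-C9 at the transition state and a bond order of 0.35 for N8-N2, while the links present from the start carry a bond order of 1.36 for N7-N1, a bond order of 2.15 for N1-N8 and a bond order of 2.46 for C9-N2. N7-C9 stands at 32% of its change in bond order, and N8-N2 stands at 27% of its change in bond order. N7-C9 and N8-N2 are about equally far along at the transition state, with a synchronicity of 0.92 at the transition state. Where between reactant and product does this point lie? The two forming bonds have made 30% of their change in bond order on average at the transition state, and the saddle point is early. Does an intermediate interrupt the way to the ring? In the calculation, the path runs in one stage.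

Which partner gives electrons as the ring takes shape? Partner A has given up 0.06 e of charge at the transition state, and partner B has taken up 0.06 e of charge at the transition state. Energies enter here, and energies are given in electronic energy at ωB97M-V/def2-TZVP//B3LYP-D3(BJ)/def2-SVP in the gas phase and a barrier is counted from the separated molecules, unless something else is named. Do the frontier orbitals single out one direction of flow? The gap from the HOMO of partner A to the LUMO of partner B at B3LYP-D3(BJ)/def2-SVP, 7.9 eV, and the gap from the HOMO of partner B to the LUMO of partner A at B3LYP-D3(BJ)/def2-SVP, 7.9 eV, are about the same.

How high is the barrier? The calculation gives a 25.7 kcal/mol barrier at ωB97M-V/def2-TZVP//B3LYP-D3(BJ)/def2-SVP in the gas phase, in electronic energy, above the separated molecules. What does it cost to bend each partner into shape? The electronic distortion energy of partner A at B3LYP-D3(BJ)/def2-SVP in the gas phase, 26.0 kcal/mol, is larger than that of partner B, 9.3 kcal/mol. The two bent partners then meet with an electronic interaction energy of -15.6 kcal/mol between the two distorted partners at the transition state at B3LYP-D3(BJ)/def2-SVP in the gas phase. The 26.0 kcal/mol of electronic energy to distort partner A, the 9.3 kcal/mol of electronic energy to distort partner B and the electronic interaction energy of -15.6 kcal/mol between them add up to the barrier of 19.7 kcal/mol in electronic energy above the separated molecules at B3LYP-D3(BJ)/def2-SVP in the gas phase. Where does the step end? It ends at the ring, with a -32.5 kcal/mol reaction energy at ωB97M-V/def2-TZVP//B3LYP-D3(BJ)/def2-SVP in the gas phase, in electronic energy, between the separate, relaxed molecules of the two sides.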